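The question is how high the barrier of the step `O(C)c1c2ncn([C@@H]3O[C@@H]([C@](O)(C#C)[C@H]3O)CO)c2n[c:5]([Cl:8])n1.C[NH:3]C>>c1nc2c(n[c:5]([NH+:3](C)C)nc2n1[C@@H]1O[C@@H]([C@@](O)([C@H]1O)C#C)CO)OC.[Cl-:8]` lies and how long the two changing bonds are at its transition state.

On seeing the structures, the forecaster thought that N3 should attack the chlorine-bearing carbon C5. It reasoned that the two flanking ring nitrogens and the fused imidazole ring would pull electron density from C5. It reasoned that the methoxy group should weaken this pull slightly. The forecaster judged that a neutral amine and a neutral ring would have to develop separated charges with nothing to stabilise them. It expected the departing chloride to take up much of the negative charge. The forecaster expected a contact of the hydrogen on N3 with the chloride or a ring nitrogen to give electrostatic relief. The forecaster reasoned that a transition state carrying its charge largely on the leaving group should be fairly late. It concluded that C5-N3 should be nearly formed and somewhat longer than the final bond. The forecaster expected C5-Cl8 to be stretched well beyond its normal length. The barrier should be the electronic cost of this charge separation plus the free-energy cost of bringing two separate molecules together at standard pressure. The forecaster thought the hydrogen contact would ease the electronic part.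

The drawing shows an attack by a neutral amine at a chlorine-bearing heteroaryl carbon.

The source of both geometries and energies is OrbMol v2, a neural network potential.

Values are gas-phase free energy (low modes treated after Grimme, 1 atm and 298 K), measured from the separate molecules, save where noted.

What, then, is the height of the step? The calculation gives a barrier of 29.1 kcal/mol. The blind guess of 35.0 kcal/mol for the barrier was 5.9 kcal/mol too high. The barrier comes from a single initial conformer.

The next question concerns the two bonds and the two molecules. GFN2-xTB yielded the Wiberg bond orders and the charges. Between the two molecules, the dimethylamine has given up charge at the transition state, and the substrate has taken up charge at the saddle point.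

Now the new bond to nitrogen. In the product one finds C5-N3 measuring 1.49 Å at the product end. The optimised transition state shows a C5-N3 bond order of 0.59 at the transition state, beside C5-N3 of length 1.72 Å in the transition structure. The forecast of 1.65 Å for C5-N3 was 0.07 Å too short.

On the side of the chlorine, the substrate has C5-Cl8 at 1.74 Å at the reactant end of the path. The computed transition state carries a C5-Cl8 bond order of 0.81 at the saddle point, beside C5-Cl8 of length 1.87 Å in the transition structure. The guess of 2.30 Å for C5-Cl8 came out 0.43 Å too long. The potential approximates ωB97M-V/def2-TZVPD. The energy of the saddle point was lowered by three tenths of a kcal/mol, to match DFT on steps of this kind.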